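`Cl[C:3]1=[CH:8][CH2:9][C:5](=[O:7])[CH2:6]1>>[O+:7]#[C-:5].Cl[C:3]([CH:8]=[CH2:9])=[CH2:6]`

`COc1ccc([C:3]2=[CH:8][CH2:9][C:5](=[O:7])[CH2:6]2)cc1>>COc1ccc([C:3]([CH:8]=[CH2:9])=[CH2:6])cc1.[C-:5]#[O+:7]`

The two reactions drawn here belong to one class: read from left to right, each is a cheletropic loss of carbon monoxide from a cyclic ketone to a diene.

Both the chloro member and the 4-methoxyphenyl member are built on the same cyclopentenone, a five-membered carbon ring that holds a ketone and one ring double bond. Going round the ring by label, C5 carries the carbonyl oxygen O7 and is flanked by the methylene carbons C6 and C9; C9 is joined to C8, C8 is joined by the double bond to C3, and C3 closes the ring to C6. In each reaction C9-C5 and C6-C5 break, and no bond forms between atoms that were apart. C5 stays bonded to O7, and that bond rises from a double to a triple bond. Along the chain of C6, C3, C8 and C9, C9-C8 and C3-C6 each rise to a double bond and C8-C3 drops to a single bond. The one group that differs sits on C3: a chlorine atom in the chloro member, and in the 4-methoxyphenyl member a benzene ring bound to C3 through one ring carbon and carrying a methoxy group at the opposite ring position. C3 keeps all its neighbours and stands next to C6, an atom that loses its bond to C5. The products are carbon monoxide, made of C5 and O7, and a butadiene that carries the changed group on its inner carbon C3.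

One set of geometries, from B3LYP-D3(BJ)/def2-SVP, serves both kinds of energy, and the harmonic frequencies come from there too; the barriers are told at B3LYP-D3(BJ)/def2-SVP, in the gas phase, all of them; a gap is called only where it is larger than 1.0 kcal/mol; both members' barriers are counted from the reactant at its lowest located minimum; the free energies are for 298.15 K, each molecule taken as an ideal gas at 1 atm. In electronic energy the calculation gives 53.4 kcal/mol for the chloro member and 55.3 kcal/mol for the 4-methoxyphenyl member: the chloro member has the lower one, by 1.9 kcal/mol. The chloro member comes to a barrier of 50.5 kcal/mol in free energy, the 4-methoxyphenyl member to one of 52.6 kcal/mol; the gap is 2.1 kcal/mol, and the lower barrier is the chloro member's. The barriers move by -2.9 kcal/mol for the chloro member and by -2.7 kcal/mol for the 4-methoxyphenyl member between electronic energy and free energy; taken as the 4-methoxyphenyl member's barrier less the chloro member's, the gap is +1.9 kcal/mol in electronic energy and +2.1 kcal/mol in free energy, a move of 0.2 kcal/mol. For the 320 pairs counted in this class, which 264 reactions make up, a single barrier moves by a median of 3.0 kcal/mol, the gap of a pair by a median of 0.3 kcal/mol, signs left aside; eight of ten gaps keep within 0.8 kcal/mol; counted over the 131 pairs whose gap is called in electronic energy: the same order in free energy in 111, the other order in none, too close to call in 20; this pair is one of those counted. Should a further pair of this class come up, the gap in electronic energy carries over to free energy as it is, within 0.8 kcal/mol in eight cases of ten; the barriers themselves move at least twice as far: 3.0 kcal/mol in the median against 0.3 kcal/mol; none of these numbers says how accurate the harmonic treatment is. This pair's gap moves by 0.2 kcal/mol, within the 0.8 kcal/mol that eight of ten keep; the pair's order holds: the chloro member has the lower barrier in electronic energy and in free energy.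

How often such an estimate holds was counted on some computed cases of the class; for further cases it may hold less often.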